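The ring to watch is the one the reacting atoms form at the transition state of the step `N#Cc1ccc(/[CH:8]=[CH:1]/[O:5][CH2:3][CH:4]=[CH2:7])cc1>>N#Cc1ccc([C@H:8]([CH2:7][CH:4]=[CH2:3])[CH:1]=[O:5])cc1`: six atoms, in a boat. For anyone who plans syntheses, this is a Claisen rearrangement.

Start with the reactant, which is an ether. O5 carries a vinyl arm on one side and an allyl arm on the other. The vinyl arm runs from O5 through C1 to C8, with a double bond between C1 and C8, and C8 carries the benzene ring with its cyano group in the para position. The allyl arm runs from O5 through C3 and C4 to C7, with a double bond between C4 and C7, and C7 is a terminal methylene carbon. Walk along the chain from C8 through C1, O5, C3 and C4 to C7 and you have passed six atoms, with an alkene carbon at each end. Join those two ends and the ring of the transition state closes.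

The two drawings show what has to change. One carbon-carbon bond, C8-C7, forms, and one carbon-oxygen bond, O5-C3, breaks. Four more bonds change order. C1-O5 rises to a double bond, which gives the aldehyde, and C3-C4 rises to a double bond, which gives a new terminal alkene. C8-C1 and C4-C7 each drop to a single bond. In the product, C8 bears the benzene ring, the aldehyde carbon C1, the allyl group through C7, and a hydrogen. Those are four different groups, so C8 is a stereocentre.

How high is the pass between these two structures?

Each number in a solvent rests on single points at the gas-phase geometries, in electronic energy at B3LYP-D3(BJ)/def2-SVP, and is set against the gas phase; the barrier is counted from the minimum at the reactant end of the path; up to 0.5 kcal/mol counts as about the same. For this shift of the allyl arm from O5 to C8, the calculation gives a barrier of 29.9 kcal/mol in the gas phase. With the conductor-like model, acetonitrile lowers the barrier by 1.2 kcal/mol; toluene lowers it by 0.6 kcal/mol. The benzene ring stays on C8 throughout, and the cyano group stays para to it. With SMD, acetonitrile lowers the barrier by 0.8 kcal/mol; toluene lowers it by 0.4 kcal/mol: the second counts as about the same as in the gas phase. Which of the two continuum models is used, the conductor-like one or SMD, moves the barrier by no more than 0.5 kcal/mol for either solvent. The charges are IAO charges. The labelled atoms are the vinyl carbons C8 and C1, the ether oxygen O5 and the allyl carbons C3, C4 and C7; at them C8-C7 forms, O5-C3 breaks, C1-O5 and C3-C4 rise to double bonds, and C8-C1 and C4-C7 drop to single bonds. At the transition state the labelled atoms bear 0.17 e more charge, signs aside, than at the reactant end of the path. Of every 100 steps computed alike whose labelled atoms bear over 0.10 e more charge, signs aside, at the transition state, acetonitrile in the conductor-like model lowers the barrier in 64, leaves it about the same in 20 and raises it in 16: this step is one of the 64 with the lower barrier; in SMD acetonitrile lowers this step's barrier.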